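`[H]/[C-:8]=[N+:9](\C)C=O.C[CH3:5]`

Question: how high is the barrier for the insertion of C8 of `[H]/[C-:8]=[N+:9](\C)C=O` into a carbon-hydrogen bond of `C[CH3:5]`, and how much does the number move when other levels are applied to the same structures?

At the saddle point the reacting atoms C8, C5 and H5 form a ring of three atoms. The drawn structures tell what happens in it. In `[H]/[C-:8]=[N+:9](\C)C=O` C8 carries a formal negative charge and one hydrogen, and it is double-bonded to N9, which carries the formal positive charge, a methyl group and the formyl group. In `C[CH3:5]` H5 sits on C5. In the product `C[N:9](C=O)[CH2:8][CH2:5]C` C8 is bonded to both of them. Thus C5-H5 breaks, while C8-H5 forms and C8-C5 forms, all in the same step, and the formal charges on C8 and N9 are gone. C8-N9 drops to a single bond.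

Two things are open. How high is the climb from the two molecules to this three-membered arrangement? And by how much does each of the other levels shift it?

The convention comes ahead of any energy: the level is B3LYP-D3(BJ)/def2-SVP in the gas phase and the energies are given in electronic energy, unless something else is named; a barrier is counted from the separated molecules. The saddle point and the minima on both sides were optimised at that level, and every other level is a single point on those structures.

For the barriers the calculation gives this answer: keeping the structures of the saddle point and of the minima on both sides as B3LYP-D3(BJ)/def2-SVP gave them, the barrier in electronic energy above the separated molecules in the gas phase is 11.8 kcal/mol at B3LYP-D3(BJ)/def2-SVP, 16.8 kcal/mol at B3LYP/def2-SVP and 20.0 kcal/mol at ωB97M-V/def2-TZVP.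

Now the shifts against the level of the geometries, in the same order of levels. According to the calculation, in electronic energy in the gas phase, the change from B3LYP-D3(BJ)/def2-SVP to B3LYP/def2-SVP//B3LYP-D3(BJ)/def2-SVP raises the barrier, counted from the separated molecules, by 5.0 kcal/mol. Likewise, in electronic energy in the gas phase, the change from B3LYP-D3(BJ)/def2-SVP to ωB97M-V/def2-TZVP//B3LYP-D3(BJ)/def2-SVP raises the barrier, counted from the separated molecules, by 8.2 kcal/mol.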